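The ketene `O=[C:4]=[CH:8]Cl` carries a chlorine atom and a hydrogen atom on its terminal carbon C8, and its central carbon C4 is doubly bonded both to C8 and to the ketene oxygen. The aldehyde `CCOC[CH:2]=[O:7]` brings the carbonyl carbon C2 and the carbonyl oxygen O7. C2 also bears one hydrogen and an ethoxymethyl group, a methylene carbon joined to the oxygen of an ethoxy unit. The chlorine stands directly on a reacting atom, and the ethoxymethyl group does too. The labelled reaction on the trans lactone path is `O=[C:4]=[CH:8]Cl.CCOC[CH:2]=[O:7]>>CCOC[C@@H:2]1[C@@H:8](Cl)[C:4](=O)[O:7]1`.

Two bonds form: C8-C2 and C4-O7. C8-C4 drops to a single bond, and C2-O7 drops to a single bond. These changes close a four-membered ring of C2, C8, C4 and O7, with O7 between C2 and C4 and the ketene oxygen left outside the ring as a carbonyl oxygen on C4. C8 keeps its chlorine and its hydrogen, and C2 keeps its hydrogen and its ethoxymethyl group. In the lactone ring C2 and C8 are neighbours, and each of them now has four different substituents.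

The fork lies at these two neighbouring carbons. The same bonds change on both paths, and the paths are told apart by their products alone. The trans lactone path ends in `CCOC[C@H:2]1[O:7][C:4](=O)[C@@H:8]1Cl`, and the cis lactone path ends in `CCOC[C@H:2]1[O:7][C:4](=O)[C@H:8]1Cl`. The two drawn products agree at C2 and differ in configuration at C8.

What could be said about this fork from the structures alone? The forecaster expected that the two paths would differ in how the ethoxymethyl group on C2 would meet C8. The forecaster pictured the aldehyde lying across the ketene with this group tucked in over the hydrogen on C8, and that arrangement should place the chlorine and the ethoxymethyl group on the same side of the ring. In the trans arrangement the group would lie over the chlorine, and the contacts of the oxygen lone pairs with the ketene would be less favourable. The forecaster expected that the cis lactone path would have the lower barrier.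

What follows is electronic energy at ωB97M-V/def2-TZVP on geometries from B3LYP-D3(BJ)/def2-SVP in the gas phase wherever nothing else is named, with each barrier counted from the separated molecules. For the computed barriers, the blind forecast that the cis lactone path would have the lower barrier does not hold: the barrier in electronic energy above the separated molecules at ωB97M-V/def2-TZVP//B3LYP-D3(BJ)/def2-SVP in the gas phase on the trans lactone path, 17.0 kcal/mol, and that on the cis lactone path, 17.7 kcal/mol, are about the same. As a computed gap, the barrier in electronic energy above the separated molecules at ωB97M-V/def2-TZVP//B3LYP-D3(BJ)/def2-SVP in the gas phase of the cis lactone path and that of the trans lactone path lie 0.7 kcal/mol apart, which counts as about the same. The trans lactone path and the cis lactone path lie too close to name a winner.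

Next come the two transition states. Bond orders are Wiberg bond orders in the IAO basis, at B3LYP-D3(BJ)/def2-SVP. At each saddle point two distances and two shares of bond change can be set side by side, for C8-C2 and for C4-O7. The two paths are about the same in the C8-C2 distance, the C4-O7 distance, the share of its change in bond order that C8-C2 has made and the share of its change in bond order that C4-O7 has made, all at the transition state. The one difference that the drawings carry remains the configuration at C8 in the product. Along the reaction coordinate, the transition state is early in both paths. The calculation also has a second pair of barriers, on the geometries themselves: the barrier in electronic energy above the separated molecules at B3LYP-D3(BJ)/def2-SVP in the gas phase on the trans lactone path, 12.2 kcal/mol, and that on the cis lactone path, 12.1 kcal/mol, are about the same.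

There remain the two finished rings, with the same atoms and the same connections on both paths. Computed for these lactones, the reaction energy in electronic energy between the separate, relaxed molecules of the two sides at ωB97M-V/def2-TZVP//B3LYP-D3(BJ)/def2-SVP in the gas phase on the trans lactone path, -39.4 kcal/mol, is lower than that on the cis lactone path, -38.0 kcal/mol.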